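`[CH:7]#[N+:3][CH2-:9].Fc1cc(F)cc(C[C:5]#[CH:1])c1`

Notes to self. Bonds to make: C7-C5 and C9-C1, in `[CH:7]#[N+:3][CH2-:9].Fc1cc(F)cc(C[C:5]#[CH:1])c1>>Fc1cc(F)cc(C[C:5]2=[CH:1][CH2:9][N:3]=[CH:7]2)c1`. Two bonds form and none is drawn as breaking outright, though C5-C1 and C7-N3 are drawn triple on the left and double on the right.

The step drawn here, read from left to right, is a 1,3-dipolar cycloaddition of a nitrile ylide to an alkyne.

Reading the left-hand molecule, `[CH:7]#[N+:3][CH2-:9]`, atom by atom: C7 is a carbon with one hydrogen, drawn with a triple bond to N3. N3 carries the formal plus charge. C9 is a methylene end, joined to N3 and carrying the formal minus charge. So the chain C7, N3, C9 has three atoms, and its two carbon ends are the ones that take on new partners.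

Now the right-hand molecule, `[CH:1]#[C:5]Cc1cc(F)cc(F)c1`. C1 is the alkyne carbon with a hydrogen on it. C5 is the other alkyne carbon, and it carries a methylene link to a benzene ring with two fluorine atoms. In the new bonds, C7 goes to C5, the carbon with the substituent, and C9 goes to C1, the carbon with the hydrogen.

The product `Fc1cc(F)cc(C[C:5]2=[CH:1][CH2:9][N:3]=[CH:7]2)c1` holds a five-membered ring with one nitrogen in it. Going round that ring: C5, C1, C9, N3, C7, and back to C5. The formal charges are gone on the right-hand side, and the benzylic link stays on C5.

Two things stay open, and I take them in turn along the path. Conventions go down here for later use: the level is B3LYP-D3(BJ)/def2-SVP in the gas phase, the energies are given in electronic energy and a barrier is counted from the complex of the two partners, unless something else is named. For the bonds, the charges are IAO charges and the bond orders are of Wiberg's kind, in the IAO basis.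

Walking from the reactant end, the atoms to watch are C7 and C5, then C9 and C1. 25% into the stretch of the path in which the bonds change, the electronic energy at B3LYP-D3(BJ)/def2-SVP in the gas phase stands at 11.6 kcal/mol above the complex of the two partners; C7-C5 is 2.45 Å long (bond order 0.20), C9-C1 is 2.47 Å long (0.21).

Where does the transition state lie? The transition state is reached at 27% of the stretch of the path in which the bonds change.

How high is it? The calculation gives a barrier that comes to 11.6 kcal/mol above the complex of the two partners, in electronic energy at B3LYP-D3(BJ)/def2-SVP in the gas phase. Beside it stands a barrier that comes to 12.6 kcal/mol above the complex of the two partners, in electronic energy at ωB97M-V/def2-TZVP//B3LYP-D3(BJ)/def2-SVP in the gas phase.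

How far have the two forming bonds come there? The two forming bonds have made 20% of their change in bond order at the transition state, on average: by that measure (under 40% early, over 60% late) it is early; where it lies on the way, in per cent of the stretch, is another measure.

Do C7-C5 and C9-C1 change together, or one after the other? Along the path C9-C1 and C7-C5 change together.

Which of the two has come further at the transition state? C9-C1 and C7-C5 are about equally far along at the transition state.

And where along the stretch does each one reach the halfway mark of its change? C9-C1 has made half of its change by 47% of the stretch of the path in which the bonds change, and C7-C5 has made half of its change by 51% of that stretch.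

Back to C7-C5 and C9-C1 once more. 98% into the stretch of the path in which the bonds change, the electronic energy at B3LYP-D3(BJ)/def2-SVP in the gas phase stands at 74.6 kcal/mol below the complex of the two partners; C7-C5 is 1.58 Å long (bond order 1.01), C9-C1 is 1.65 Å long (0.97).

The path goes on beyond the point at 98% of that stretch: the energy there is still 12.0 kcal/mol above the minimum at the product end of the path. The step as drawn carries a reaction energy that comes to -86.6 kcal/mol between the minima at the two ends of the path, in electronic energy at B3LYP-D3(BJ)/def2-SVP in the gas phase.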